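The forecaster could see the two drawn structures, the list of bonds that change, and the setting of the calculation; it could see no energy, no length and no bond order. The reactant `C[N@@H+:5]([O-:9])[C:4]#N` carries a formal positive charge on N5 and a formal negative charge on O9. N5 bears a methyl group, a hydrogen, the oxide oxygen O9 and the cyano carbon C4. In the product `C[NH:5][O:9][C:4]#N` both formal charges are gone, and the cyano group sits on oxygen. Two bonds change: O9-C4 forms and N5-C4 breaks, while the nitrogen-oxygen bond is drawn single on both sides. The reacting atoms N5, O9 and C4 therefore make up a ring of three atoms at the transition state, with C4 passing from one neighbour to the other.

From these structures the forecaster reasoned that C4 would bridge N5 and O9 and would be partly bonded to both. It reasoned that the cyano carbon could take up electron density from the oxide oxygen while its bond to nitrogen loosens, so that the migrating carbon should be stabilised during the shift. The forecaster argued that removing the separated charges and making a strong carbon-oxygen bond should release much energy. The forecaster concluded that the transition state should therefore come early, that the breaking bond should be stretched beyond its reactant length, and that the forming bond should still be long. Against this the forecaster judged that the small bridged ring and the bending at the migrating carbon should carry a cost of their own, so that the barrier was expected to lie between easy and prohibitive.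

The geometry comes before the energies. The optimised saddle point has a single imaginary frequency of 456i cm-1, and in that vibration of the stretching of the two forming and breaking bonds in the imaginary mode, O9-C4 makes up 86%. For the forming bond, the optimised structure has an O9-C4 distance of 1.62 Å at the transition state, to be set against an O9-C4 distance of 1.29 Å at the product end of the path. On this contact, the blind forecast of 1.95 Å for O9-C4 at the transition state came out 0.33 Å too long. The breaking bond starts from an N5-C4 distance of 1.43 Å at the reactant end of the path, and the saddle point shows an N5-C4 distance of 1.44 Å at the transition state. The forecast of 1.78 Å for N5-C4 came out 0.34 Å too long.

How far has each bond changed at this point? Here bond orders are Wiberg bond orders in the IAO basis and charges are IAO charges, at B3LYP-D3(BJ)/def2-SVP. By that count O9-C4 has made 38% of its change in bond order at the transition state, and N5-C4 has made 16% of its change in bond order. The charges on the ends of the migration can be followed in pairs: the calculation assigns O9 with a charge of -0.64 e at the reactant end of the path and O9 with a charge of -0.42 e at the transition state. The nitrogen appears as N5 with a charge of 0.18 e at the reactant end of the path and as N5 with a charge of 0.05 e at the transition state. Over both bonds, on average the two forming and breaking bonds stand at 27% of their change in bond order. As to the place of the saddle point on the path, the blind forecast that the transition state would be early holds: this is an early transition state.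

Now the energies, for which a convention is needed: what follows is electronic energy at ωB97M-V/def2-TZVP on geometries from B3LYP-D3(BJ)/def2-SVP in the gas phase wherever nothing else is named, with each barrier counted from the minimum at the reactant end of the path. The step as a whole comes with a reaction energy of -28.6 kcal/mol in electronic energy between the minima at the two ends of the path at ωB97M-V/def2-TZVP//B3LYP-D3(BJ)/def2-SVP in the gas phase. The climb to the three-membered saddle point is found as a barrier of 18.5 kcal/mol in electronic energy above the minimum at the reactant end of the path at ωB97M-V/def2-TZVP//B3LYP-D3(BJ)/def2-SVP in the gas phase. The blind forecast of 27.0 kcal/mol for the barrier in electronic energy above the minimum at the reactant end of the path at ωB97M-V/def2-TZVP//B3LYP-D3(BJ)/def2-SVP in the gas phase came out 8.5 kcal/mol too high.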